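We put the step on the board: `[Ni:1]([CH2:2][CH2:3]c1nc(C(Nc2ccccc2C(F)(F)F)=O)cnc1)([Br:6])<-[P:4](C1CCCCC1)(C1CCCCC1)C1CCCCC1>>[NiH:1]<-1(<-[CH2:2]=[CH:3]1c1cncc(n1)C(=O)Nc1ccccc1C(F)(F)F)([Br:6])<-[P:4](C1CCCCC1)(C1CCCCC1)C1CCCCC1`. We begin at the far end, at the benzene ring, where a trifluoromethyl group sits on the ring carbon next to the one holding the amide nitrogen. We cross that nitrogen to the carbonyl carbon and land on the pyrazine ring. The ring carbon holding the amide and the ring carbon holding the chain are both bonded to the same ring nitrogen. From that second ring carbon we step onto C3, which carries H3 and another hydrogen, then along C2-C3 to C2, and from C2 onto Ni1. What happens here is the loss of a beta hydrogen from a nickel alkyl to the metal. Before we read the end of the drawing, we fix our notation. An arrow shows a ligand atom that lends electrons to the metal, and arrows from neighbouring carbons stand together for one side-on hold. The neural network potential OrbMol v2 supplied the structures and energies. What else does the metal hold? In the starting complex Ni1 carries tricyclohexylphosphine and bromide. Which atoms move as we go from left to right on the board? As the drawing has it, Ni1-H3 forms while C3-H3 breaks; C3 joins Ni1 as part of the bound alkene. This is a single step of the cycle, from a complex treated as already formed. Now we ask what the drawing leaves open. Is H3 already touching the metal before the step begins? At the start H3 and C3 are held by Ni1 in an agostic contact, which the drawing omits. How stretched is the bond it is leaving? C3-H3 is 1.22 Å in the starting form. And how far from the metal is the carbon it leaves? In the starting form Ni1-C3 stands at 2.11 Å. Which groups stand opposite each other around the metal? At the start C2 stands across Ni1 from P4, at the end the former H3 from Br6; forms with the ligands rearranged were not computed. Which spin state do we work in? All three points were computed with paired spins, as a singlet. How does H3 settle onto Ni1 along the way? Ni1-H3 is 1.61 Å in the starting form, 1.44 Å at the top of the barrier and 1.44 Å in the final form. What happens to the chain as it turns into an alkene? C2-C3 stands at 1.40 Å at the top of the barrier, against 1.48 Å in the starting form and 1.36 Å in the final form. Ni1-C2 is 1.88 Å in the starting form and 2.01 Å at the top of the barrier. Do the phosphorus and the bromide respond? In the starting form Ni1-P4 is 2.26 Å, at the top of the barrier 2.20 Å, in the final form 2.15 Å. In the starting form Ni1-Br6 is 2.30 Å, at the top of the barrier 2.35 Å, in the final form 2.39 Å. Can we follow the departing hydrogen on its carbon at the top? No length is given for C3-H3 at the saddle point, where the method is less sure. What do the energies include? OrbMol v2 approximates ωB97M-V/def2-TZVPD; a small network trained at this level on similar steps corrected its electronic energies. Zero-point energy is missing from the electronic energies, and a hydrogen moves in this step. Values are gas-phase electronic energy, measured from the starting minimum. On the way over, we cross a saddle point 2.4 kcal/mol above the start. The path was followed from a single starting conformer. Where do we finish? The end lies 1.1 kcal/mol above the start. How far can we lean on these barriers? In one direction, forward or back, the barrier lies near the method's error.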